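At what point between its two ends does the saddle point of the step `O=[c:4]1[o:8][c:9](-c2ccccc2)[n:5][n:6]1-c1ccncc1>>O=[C:4]=[O:8].c1ccc([C:9]#[N+:5][N-:6]c2ccncc2)cc1` lie, and where does that point stand among the steps of its class?

C9-O8 breaks and N6-C4 breaks; no new bond forms between atoms that start apart. Two further bonds change their order as drawn: C9-N5 rises to a triple bond and C4-O8 rises to a double bond. The reactant, `O=c1oc(-c2ccccc2)nn1-c1ccncc1`, is built on a five-membered ring of two carbons, two nitrogens and one oxygen, with a carbonyl oxygen on one of the ring carbons. The products are `O=C=O` and `C(#[N+][N-]c1ccncc1)c1ccccc1`. The step drawn here, read from left to right, is a loss of carbon dioxide from a 1,3,4-oxadiazol-2(3H)-one to a nitrile imine.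

Read atom by atom, the ring of the reactant runs C4, O8, C9, N5, N6 and closes back on C4. C4 carries the exocyclic oxygen and stands between O8 and N6. C9 stands between O8 and N5 and carries a phenyl group. N6 stands between N5 and C4 and carries a pyridyl group, attached through the ring carbon para to the pyridine nitrogen. N5 carries no substituent, and O8 has C4 and C9 as its two neighbours.

Counting neighbours gives the account of the step. C4 starts with three, the exocyclic oxygen, O8 and N6, and ends with two oxygens. C9 starts with three, O8, N5 and the phenyl carbon, and ends with two. N6 starts with three, N5, C4 and the pyridyl carbon, and ends with two. N5 keeps C9 and N6 as its neighbours throughout. Cutting the ring at the two breaking bonds leaves two fragments. One is C4 with O8 and the exocyclic oxygen, each oxygen double-bonded to C4. The other is the chain C9, N5, N6, with the phenyl group on C9 at one end and the pyridyl group on N6 at the other. As drawn, N5 in that chain bears a formal positive charge and N6 a formal negative charge. Both aryl groups stay on the atoms that carried them in the reactant, and no hydrogen moves.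

How far a bond has come means the share that it has made of its change in Wiberg bond order between the path's two ends; energies are electronic, at B3LYP-D3(BJ)/def2-SVP, in the gas phase, counted from the minimum at the reactant end of the path. This step's barrier is 52.8 kcal/mol and its reaction energy +35.6 kcal/mol. The saddle point in numbers: C9-O8 2.29 Å (bond order 0.15) and N6-C4 1.78 Å (bond order 0.51). 70%: so far, on the mean, the two breaking bonds have come at the saddle point; over 44 steps of the class, computed alike, the median is 70%, and the middle eight tenths run from 68% to 70%: this step lies at the upper edge of that span, within a point of its end. These steps split at their median reaction energy, +37.1 kcal/mol: the less uphill half has its saddle points at a median of 70%, the other half at 70%: within a point of each other: in this class the two halves do not part; this step is of the less uphill half. Three classes, computed alike and ordered by their median reaction energies, each with that median and, behind it, the median of how far the bonds have come at its saddle points: 258 steps of the kind a 1,3-dipolar cycloaddition of an azomethine ylide to an alkene: -43.0 kcal/mol, 27%; 162 steps of the kind a [3,3]-sigmatropic rearrangement of an allylic cyanate or thiocyanate to an isocyanate or isothiocyanate: -29.8 kcal/mol, 38%; this step's own class, 44 steps: +37.1 kcal/mol, 70%. In 98 of every 100 steps of this step's class the bond that stands in C9-O8's place is further along at the saddle point than the one in N6-C4's, in 0 the other way round; in 2 the two are level or no call can be made; in this step C9-O8 is the further along. In this step's class the bonds have come within 2 points of the class's median in eight of ten or more of the steps: so much to allow for on a next step of the class.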